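Look first at what sits on the reacting atoms: `N#C[C@H:8]([O:9][CH:7]=[CH2:2])[CH:5]=[CH2:4]>>N#C/[CH:8]=[CH:5]/[CH2:4][CH2:2][CH:7]=[O:9]`. On the left, C8 bears the cyano group and one hydrogen, and it is bonded to both O9 and C5. O9 joins C8 to C7, and C7 carries a double bond to the methylene end C2. C5 carries a double bond to the methylene end C4.

What has to change? C2-C4 forms and O9-C8 breaks. C7-O9 rises to a double bond and C8-C5 gains double-bond character, while C2-C7 and C5-C4 drop to single bonds. The step drawn here, read from left to right, is a Claisen-type [3,3]-sigmatropic rearrangement of an allyl vinyl or allyl aryl ether, sulfide or amine. At the saddle point the reacting atoms form a ring of six atoms, in a boat shape.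

Now, what would you expect from these structures alone? The forecaster reasoned that the cyano group on C8 should ease the barrier somewhat, since it would delocalize the character that develops at that carbon. The forecaster expected the boat path to cost more than a chair-like path, since eclipsing across the forming and breaking bonds should add to the climb. The forecaster judged that these two effects would fix the barrier between them. The forecaster reasoned that the step should run downhill, since the ether would become a carbonyl with a new carbon-carbon bond. It expected the cyano group in conjugation with the new double bond to make the step slightly more exothermic than the parent case.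

Before any number, a word on the terms: here the level is ωB97M-V/def2-TZVP//B3LYP-D3(BJ)/def2-SVP in the gas phase, energies are told in electronic energy and a barrier is measured from the reactant at its lowest located minimum, save where something else is named. How high is the barrier, then? The calculation arrives at a barrier of 34.1 kcal/mol in electronic energy above the reactant at its lowest located minimum at ωB97M-V/def2-TZVP//B3LYP-D3(BJ)/def2-SVP in the gas phase. The blind forecast of 33.0 kcal/mol for the barrier in electronic energy above the reactant at its lowest located minimum at ωB97M-V/def2-TZVP//B3LYP-D3(BJ)/def2-SVP in the gas phase was 1.1 kcal/mol too low, which counts as a hit.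

What do other levels of theory give for the same structures? With the saddle point and the minima on both sides kept as optimised at B3LYP-D3(BJ)/def2-SVP, the barrier in electronic energy above the reactant at its lowest located minimum in the gas phase comes to 25.8 kcal/mol at B3LYP-D3(BJ)/def2-SVP, 26.0 kcal/mol at B3LYP/6-31G(d), 34.3 kcal/mol at ωB97X-D/def2-SVP, 33.2 kcal/mol at ωB97X-D/def2-TZVP and 34.1 kcal/mol at ωB97M-V/def2-TZVP. Take the shifts one at a time. Going from B3LYP-D3(BJ)/def2-SVP to B3LYP/6-31G(d)//B3LYP-D3(BJ)/def2-SVP, in electronic energy in the gas phase, moves the barrier, counted from the reactant at its lowest located minimum, by 0.2 kcal/mol: the two values count as about the same. Next, going from B3LYP-D3(BJ)/def2-SVP to ωB97X-D/def2-SVP//B3LYP-D3(BJ)/def2-SVP, in electronic energy in the gas phase, raises the barrier, counted from the reactant at its lowest located minimum, by 8.5 kcal/mol. Then going from B3LYP-D3(BJ)/def2-SVP to ωB97X-D/def2-TZVP//B3LYP-D3(BJ)/def2-SVP, in electronic energy in the gas phase, raises the barrier, counted from the reactant at its lowest located minimum, by 7.4 kcal/mol.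

What about a surrounding continuum? At B3LYP-D3(BJ)/def2-SVP, in electronic energy, a conductor-like polarizable continuum model of acetonitrile in place of the gas phase lowers the barrier, counted from the reactant at its lowest located minimum, by 1.8 kcal/mol. Switch the model: at B3LYP-D3(BJ)/def2-SVP, in electronic energy, the SMD (solvation model based on density) continuum model of acetonitrile in place of the gas phase lowers the barrier, counted from the reactant at its lowest located minimum, by 2.0 kcal/mol. Now the other solvent: at B3LYP-D3(BJ)/def2-SVP, in electronic energy, a conductor-like polarizable continuum model of toluene in place of the gas phase moves the barrier, counted from the reactant at its lowest located minimum, by 0.9 kcal/mol: the two values count as about the same. Switch the model once more: at B3LYP-D3(BJ)/def2-SVP, in electronic energy, the SMD (solvation model based on density) continuum model of toluene in place of the gas phase lowers the barrier, counted from the reactant at its lowest located minimum, by 1.4 kcal/mol.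

Where does the step lead? The path ends with a reaction energy of -27.0 kcal/mol in electronic energy between the minima at the two ends of the path at B3LYP-D3(BJ)/def2-SVP in the gas phase. The calculation also has a reaction energy of -25.3 kcal/mol in electronic energy between the minima at the two ends of the path at ωB97M-V/def2-TZVP//B3LYP-D3(BJ)/def2-SVP in the gas phase. It adds a reaction energy of -25.6 kcal/mol in electronic energy between the reactant and the product, each at its lowest located minimum at ωB97M-V/def2-TZVP//B3LYP-D3(BJ)/def2-SVP in the gas phase. The blind forecast of -21.0 kcal/mol for the reaction energy in electronic energy between the reactant and the product, each at its lowest located minimum at ωB97M-V/def2-TZVP//B3LYP-D3(BJ)/def2-SVP in the gas phase was 4.6 kcal/mol too high.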